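Let us begin with what the forecaster could see and what it could not. The forecaster sees the structures, the bonds that change, the level and the medium, and it sees no number from the calculation. So we put the same drawing on the board: `C[CH:6](C)[C:8]1([N+:5](C)(C)[O-:1])CCC1>>C[C:6](C)=[C:8]1CCC1.C[N:5](C)[OH:1]`.

The step drawn here, read from left to right, is a Cope elimination.

Let us read the left side together. C8 belongs to a four-membered ring, and it also bears N5 and C6, so it has four carbon or nitrogen neighbours and no hydrogen. N5 carries two methyl groups and O1, with a formal positive charge on the nitrogen and a formal negative charge on the oxygen. C6 carries two methyl groups and H6. On the right we find the four-membered ring again, now with C6-C8 drawn as a double bond, and beside it a neutral nitrogen whose oxygen bears H6. Three drawn changes take us across: H6-O1 forms, H6-C6 breaks and C8-N5 breaks.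

Now we follow the forecaster's reasoning. The forecaster pictured O1 reaching back to pluck H6 as C8-N5 gave way, all in one motion. The forecaster reasoned that the quaternary C8 should hold N5 weakly. It expected the four alkyl groups on the new double bond to steady the path. The forecaster concluded that the barrier should lie under that of a simple primary amine oxide. It guessed a single figure for that barrier. The forecaster assumed that a heavily substituted carbon should lose its nitrogen readily. It expected a stretched C8-N5 at the transition state. It guessed a length for the forming H6-O1 as well. The forecaster reasoned that a moderately exothermic step should have a central transition state.

Now we turn to the calculation. It locates a saddle point with a single imaginary frequency of 507i cm-1. We start at the nitrogen, where the reactant has C8-N5 measuring 1.56 Å at the reactant end of the path and the saddle point has C8-N5 measuring 2.23 Å at the transition state. The forecast of 2.10 Å for C8-N5 turned out 0.13 Å too short, which counts as a hit.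

Next we take the hydrogen in flight. The optimised geometry shows H6-C6 measuring 1.10 Å at the reactant end of the path, and then H6-C6 measuring 1.26 Å at the transition state. On the oxygen side the path ends with H6-O1 measuring 0.98 Å at the product end of the path, and the saddle point has H6-O1 measuring 1.35 Å at the transition state. As for the hydrogen's arrival, the forecast of 1.30 Å for H6-O1 turned out 0.05 Å too short, which counts as a hit.

The optimised saddle point also has an angle H6-C6-C8-N5 of 0° at the transition state. What moves along the reaction coordinate? H6-O1 makes up 59% of the stretching of the three forming and breaking bonds in the imaginary mode, H6-C6 makes up 37% of the stretching of the three forming and breaking bonds in the imaginary mode, and C8-N5 makes up 4% of the stretching of the three forming and breaking bonds in the imaginary mode.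

Now we move from geometry to bonding. By bond order is meant the Wiberg bond order in the IAO basis, by charge the IAO charge, at B3LYP-D3(BJ)/def2-SVP. The saddle point carries a bond order of 0.34 for H6-O1 at the transition state, a bond order of 0.54 for H6-C6 and a bond order of 0.34 for C8-N5. Between the two carbons we find a bond order of 1.26 for C6-C8.

Let us look at the charges on the atoms involved. The oxygen starts with a charge of -0.71 e on O1 at the reactant end of the path and reaches a charge of -0.50 e on O1 at the transition state. The migrating atom starts with a charge of 0.11 e on H6 at the reactant end of the path and reaches a charge of 0.23 e on H6 at the transition state. The nitrogen starts with a charge of 0.27 e on N5 at the reactant end of the path and reaches a charge of 0.09 e on N5 at the transition state.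

How far has each bond come? H6-O1 has covered 42% of the way to its product bond order, and H6-C6 has covered 44% of the way to its product bond order. C8-N5 has covered 61% of the way to its product bond order. On average the three forming and breaking bonds stand at 49% of their change in bond order. Turning to the look of the saddle point as a whole, the blind forecast that the transition state would be central holds: the saddle point is central.

That leaves the height of the climb. Unless something else is named, barriers are counted from the reactant at its lowest located minimum and given in electronic energy, in the gas phase, at ωB97M-V/def2-TZVP//B3LYP-D3(BJ)/def2-SVP. We try a polar continuum next: going from the gas phase to the SMD (solvation model based on density) continuum model of acetonitrile at B3LYP-D3(BJ)/def2-SVP, in electronic energy, raises the barrier, counted from the reactant at its lowest located minimum, by 2.9 kcal/mol. For the other medium, going from the gas phase to the SMD (solvation model based on density) continuum model of toluene at B3LYP-D3(BJ)/def2-SVP, in electronic energy, moves the barrier, counted from the reactant at its lowest located minimum, by 0.9 kcal/mol: the two values count as about the same. Now we set the functionals side by side. On the geometries optimised at B3LYP-D3(BJ)/def2-SVP, the saddle point's and those of the minima on both sides, the barrier in electronic energy above the reactant at its lowest located minimum in the gas phase comes to 16.6 kcal/mol at B3LYP-D3(BJ)/def2-SVP, 18.4 kcal/mol at B3LYP-D3(BJ)/def2-TZVP, 27.7 kcal/mol at M06-2X/6-311+G(d,p), 20.9 kcal/mol at PBE0-D3(BJ)/def2-TZVP and 27.0 kcal/mol at ωB97M-V/def2-TZVP. The blind forecast of 24.0 kcal/mol for the barrier in electronic energy above the reactant at its lowest located minimum at ωB97M-V/def2-TZVP//B3LYP-D3(BJ)/def2-SVP in the gas phase turned out 3.0 kcal/mol too low.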